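`C[C:4]#[N+:1][O-:5].CC(=O)O[CH:9]=[C:2](C)C`

Notes to self, nitrile oxide plus enol acetate. The reacting atoms are C4, N1, O5, C9 and C2, and they close a ring of five atoms at the transition state. Three of them come from `C[C:4]#[N+:1][O-:5]`: C4 carries a methyl group and is drawn with a triple bond to N1, N1 has the formal positive charge, O5 the formal negative one. The other two come from `CC(=O)O[CH:9]=[C:2](C)C`: C9 bears the acetoxy oxygen and one hydrogen, C2 bears two methyl groups, and the two carbons are joined by a double bond. The product is `CC(=O)O[C@@H:9]1[O:5][N:1]=[C:4](C)[C:2]1(C)C`, a five-membered ring with one oxygen and one nitrogen next to each other.

Bookkeeping from the drawings. C4-C2 forms, and O5-C9 forms. C4-N1 drops to a double bond. C2-C9 drops to a single bond. In the product C2 is a quaternary carbon with both methyl groups still on it, and C9 carries two oxygens, O5 of the ring and the oxygen of the acetate.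

Questions I want answered as I walk the path. Does the path have one stage or several? Where in the stretch of bond changes does the transition state lie? How long are the two new bonds near the top, and what are their bond orders there? How high is the top? And where do the atoms and the energy stand at the product end?

Conventions once, so I do not trip over them later: bond orders are Wiberg bond orders in the IAO basis. And for energies: unless something else is named, an energy here is an electronic energy at B3LYP-D3(BJ)/def2-SVP in the gas phase, and a barrier is counted from the complex of the two partners.

Overall shape of the profile: the path has a single stage. That leaves one saddle point to locate, and the transition state lies at 29% of the stretch of the path in which the bonds change. Put as a verdict, judged by how far the bond changes have come, the transition state is early.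

Now a point close to the top. The things to look at are the two gaps, carbon to carbon between C4 and C2 and oxygen to carbon between O5 and C9, each with its bond order. In the calculation, at 25% of the stretch of the path in which the bonds change the electronic energy at B3LYP-D3(BJ)/def2-SVP in the gas phase is 22.6 kcal/mol above the complex of the two partners, with C4-C2 at 2.27 Å (bond order 0.24), O5-C9 at 2.35 Å (0.18).

How high is the top itself? The climb comes out as a 22.8 kcal/mol barrier in electronic energy above the complex of the two partners at B3LYP-D3(BJ)/def2-SVP in the gas phase. A single-point energy on the same geometry gives a 25.0 kcal/mol barrier in electronic energy above the complex of the two partners at ωB97M-V/def2-TZVP//B3LYP-D3(BJ)/def2-SVP in the gas phase.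

Next, the halfway marks of the two new bonds, each taken on its own. For the carbon-carbon bond, C4-C2 is half changed at 41% of the stretch of the path in which the bonds change. For the oxygen-carbon bond, O5-C9 is half changed at 55% of that stretch.

Finally the product end. Look again at the same two distances and their bond orders, now inside the ring as drawn, and at where the energy stands relative to the complex. Here the computed path shows that at 98% of the stretch of the path in which the bonds change the electronic energy at B3LYP-D3(BJ)/def2-SVP in the gas phase is 26.0 kcal/mol below the complex of the two partners, with C4-C2 at 1.55 Å (bond order 0.95), O5-C9 at 1.57 Å (0.86).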